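Let us start with the bonds, and put the whole step on the board so that we can read them off: `C[C:4]1=[CH:6][C@H:5](C)[C:7](=[O:1])[CH2:8]1>>C[C:4](/[CH:6]=[CH:5]/C)=[CH2:8].[C-:7]#[O+:1]`. C5-C7 breaks and C8-C7 breaks, so C7 loses both of its ring neighbours. C5-C6 rises to a double bond, C4-C8 rises to a double bond, and C6-C4 drops to a single bond. C7-O1 is drawn as a double bond on the left and as a triple bond on the right. No new bond joins two atoms that were apart. C4 and C5 each carry a methyl group, and both groups stay where they are, on a chain that now runs C8, C4, C6, C5.

As drawn, from left to right, this step is a cheletropic loss of carbon monoxide from a cyclic ketone to a diene.

Now we have three questions on the board. How high is the saddle point of this step? When we say "the barrier", which kind of energy do we mean? And from which point do we start the count?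

We need a convention before we quote anything: unless something else is named, an energy here is an electronic energy at ωB97M-V/def2-TZVP on geometries from B3LYP-D3(BJ)/def2-SVP in the gas phase, and a barrier is counted from the reactant at its lowest located minimum. On that footing, the calculation finds a barrier in electronic energy above the reactant at its lowest located minimum at ωB97M-V/def2-TZVP//B3LYP-D3(BJ)/def2-SVP in the gas phase that comes to 55.6 kcal/mol.

Let us take that bare number and walk it up the ladder, one kind of energy at a time. The vibrations of the molecule come in with their zero-point energy. That step brings us to a barrier in electronic energy with zero-point energy above the reactant at its lowest located minimum at ωB97M-V/def2-TZVP//B3LYP-D3(BJ)/def2-SVP in the gas phase that comes to 52.9 kcal/mol. Thermal terms at constant pressure are the next rung, which takes us to enthalpy. Here we reach a barrier in enthalpy above the reactant at its lowest located minimum at ωB97M-V/def2-TZVP//B3LYP-D3(BJ)/def2-SVP in the gas phase that comes to 53.5 kcal/mol. Then we step up to free energy, with every vibration treated as harmonic and a pressure as the reference. On this rung we find a barrier in free energy (harmonic, 1 atm) above the reactant at its lowest located minimum at ωB97M-V/def2-TZVP//B3LYP-D3(BJ)/def2-SVP in the gas phase that comes to 51.9 kcal/mol. We keep that reference and change only how the low vibrational modes are handled. With that change the calculation has a barrier in free energy (low modes after Grimme, 1 atm) above the reactant at its lowest located minimum at ωB97M-V/def2-TZVP//B3LYP-D3(BJ)/def2-SVP in the gas phase that comes to 52.1 kcal/mol.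

One rung remains. A standard state is the fixed concentration or pressure at which every species is taken to stand when a free energy is quoted. We now swap the pressure reference for a concentration, once for each treatment of the low modes. The two entries are a barrier in free energy (harmonic, 1 M) above the reactant at its lowest located minimum at ωB97M-V/def2-TZVP//B3LYP-D3(BJ)/def2-SVP in the gas phase that comes to 51.9 kcal/mol and a barrier in free energy (low modes after Grimme, 1 M) above the reactant at its lowest located minimum at ωB97M-V/def2-TZVP//B3LYP-D3(BJ)/def2-SVP in the gas phase that comes to 52.1 kcal/mol.

That leaves the starting point. Up to now every count has begun at the reactant in its lowest minimum. The path itself also has a minimum at its reactant end, and that is a starting point of its own. From this point on the path we have a barrier in electronic energy above the minimum at the reactant end of the path at ωB97M-V/def2-TZVP//B3LYP-D3(BJ)/def2-SVP in the gas phase that comes to 55.6 kcal/mol.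

Where does the step lead? It ends at `C=C(C)/C=C/C` and `[C-]#[O+]`. For this end of the path the calculation gives a reaction energy of 24.6 kcal/mol in electronic energy between the minima at the two ends of the path at ωB97M-V/def2-TZVP//B3LYP-D3(BJ)/def2-SVP in the gas phase. Beside it we write a reaction energy of 28.6 kcal/mol in electronic energy between the minima at the two ends of the path at B3LYP-D3(BJ)/def2-SVP in the gas phase.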